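How high is the barrier of this step, and how far does that number differ from one level of theory to another?

Let us begin with the bonds, in `CC(=O)[C:7](C)=[N+:5]=[N-:9].C1COC([C:6]#[CH:1])O1>>CC(=O)[C@:7]1(C)[N:5]=[N:9][C:6](C2OCCO2)=[CH:1]1`. Two new bonds have to be made: C7-C1 forms, and N9-C6 forms. Nothing has to break entirely, but existing bonds must give up some of their multiple character. C7-N5 drops to a single bond. C1-C6 is drawn triple in the alkyne and double in the product. Look at what carries these bonds. C7 bears a methyl group and the carbonyl group, and it starts at one end of the chain of C7, N5 and N9, with a formal positive charge on N5 and a formal negative charge on N9. C1 bears a hydrogen, and C6 bears the ring with two oxygens. C7 is joined to C1 and N9 to C6, so a ring of five atoms closes, and the product carries no formal charges.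

As drawn, from left to right, this step is a 1,3-dipolar cycloaddition of a diazo compound to an alkyne.

The saddle point and the minima on both sides were optimised at B3LYP-D3(BJ)/def2-SVP. There the reacting atoms form a ring of five atoms, and the arrangement is s-trans: the oxygen of the carbonyl group lies on the side of its bond to C7 away from the double bond C7-N5. Every other level is a single point on those optimised structures. That leaves two open questions. What barrier does each level give? And how far does each value stand from the one at the geometry's own level?

To fix the terms, here the level is B3LYP-D3(BJ)/def2-SVP in the gas phase, energies are told in electronic energy and a barrier is measured from the complex of the two partners, save where something else is named. For this step the calculation gives a 19.2 kcal/mol barrier at B3LYP-D3(BJ)/def2-SVP in the gas phase, in electronic energy, above the complex of the two partners. The first single point brings a 19.9 kcal/mol barrier at M06-2X/6-31G(d)//B3LYP-D3(BJ)/def2-SVP in the gas phase, in electronic energy, above the complex of the two partners. Three further single points share one functional and take three basis sets. The first of these yields a 21.4 kcal/mol barrier at ωB97X-D/def2-SVP//B3LYP-D3(BJ)/def2-SVP in the gas phase, in electronic energy, above the complex of the two partners. The second yields a 21.7 kcal/mol barrier at ωB97X-D/6-311+G(d,p)//B3LYP-D3(BJ)/def2-SVP in the gas phase, in electronic energy, above the complex of the two partners, and the third yields a 22.6 kcal/mol barrier at ωB97X-D/def2-TZVP//B3LYP-D3(BJ)/def2-SVP in the gas phase, in electronic energy, above the complex of the two partners.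

Now the other end of the path, where the product lies. The same optimised structures carry a reaction energy of -40.8 kcal/mol at B3LYP-D3(BJ)/def2-SVP in the gas phase, in electronic energy, between the minima at the two ends of the path. Next in the same order come a reaction energy of -46.9 kcal/mol at M06-2X/6-31G(d)//B3LYP-D3(BJ)/def2-SVP in the gas phase, in electronic energy, between the minima at the two ends of the path and a reaction energy of -48.2 kcal/mol at ωB97X-D/def2-SVP//B3LYP-D3(BJ)/def2-SVP in the gas phase, in electronic energy, between the minima at the two ends of the path. The remaining two are a reaction energy of -45.9 kcal/mol at ωB97X-D/6-311+G(d,p)//B3LYP-D3(BJ)/def2-SVP in the gas phase, in electronic energy, between the minima at the two ends of the path and a reaction energy of -44.5 kcal/mol at ωB97X-D/def2-TZVP//B3LYP-D3(BJ)/def2-SVP in the gas phase, in electronic energy, between the minima at the two ends of the path.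

Back to the barrier, and to the distance of each single point from the reference. With B3LYP-D3(BJ)/def2-SVP as the reference, M06-2X/6-31G(d)//B3LYP-D3(BJ)/def2-SVP moves the barrier, counted from the complex of the two partners, by no more than 0.7 kcal/mol, in electronic energy in the gas phase: the two values count as about the same. Now the three single points that share one functional. For the first of them, with B3LYP-D3(BJ)/def2-SVP as the reference, ωB97X-D/def2-SVP//B3LYP-D3(BJ)/def2-SVP gives a barrier, counted from the complex of the two partners, that is 2.2 kcal/mol higher, in electronic energy in the gas phase. For the second, with B3LYP-D3(BJ)/def2-SVP as the reference, ωB97X-D/6-311+G(d,p)//B3LYP-D3(BJ)/def2-SVP gives a barrier, counted from the complex of the two partners, that is 2.5 kcal/mol higher, in electronic energy in the gas phase. For the third, with B3LYP-D3(BJ)/def2-SVP as the reference, ωB97X-D/def2-TZVP//B3LYP-D3(BJ)/def2-SVP gives a barrier, counted from the complex of the two partners, that is 3.4 kcal/mol higher, in electronic energy in the gas phase.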